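`CC[C:3](=[C:10]=[O:5])[C:6](C)=[O:2].C[C:9]#[CH:7]>>CC[c:3]1[c:10](=[O:5])[cH:7][c:9](C)[o:2][c:6]1C`

`COC[C:3](=[C:10]=[O:5])[C:6](C)=[O:2].C[C:9]#[CH:7]>>COC[c:3]1[c:10](=[O:5])[cH:7][c:9](C)[o:2][c:6]1C`

The two reactions drawn here belong to one class: read from left to right, each is a [4+2] cycloaddition of an alpha-oxoketene with an alkyne to a 4H-pyran-4-one.

Both reactions share one alkyne, propyne, with its methyl group on C9 and its hydrogen on the terminal carbon C7. Both ketenes also share one reacting frame: C3 is double-bonded to the ketene carbon C10, which carries O5, and singly bonded to C6, the carbon of an acetyl group whose oxygen is O2. Two bonds form, the same in both members: O2-C9 and C10-C7. None is drawn as breaking. Within the frame, O2-C6 drops to a single bond, C3-C10 drops to a single bond and C6-C3 rises to a double bond, while the triple bond C9-C7 drops to a double bond. The one group that is changed sits on C3: an ethyl group in the ethyl member, a methoxymethyl group in the methoxymethyl member. C3 takes part in neither new bond, and it is bonded directly to C10, an atom of the new C10-C7 bond. Each group is attached to C3 through a methylene carbon, which carries a methyl group in the ethyl member and a methoxy group in the methoxymethyl member. Each product is a six-membered ring of C3, C10, C7, C9, O2 and C6, with O2 as its ring oxygen, O5 as a carbonyl oxygen on C10, a hydrogen on C7, methyl groups on C9 and C6, and the changed group on C3.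

The barriers are told in electronic energy, in the gas phase; one set of geometries, from B3LYP-D3(BJ)/def2-SVP, serves both levels; either member's barrier starts from the separated molecules; no lower barrier is named where the two lie within 1.0 kcal/mol. At B3LYP-D3(BJ)/def2-SVP the calculation gives 16.0 kcal/mol for the ethyl member and 13.4 kcal/mol for the methoxymethyl member: the two lie 2.6 kcal/mol apart, and the methoxymethyl member has the lower barrier. At ωB97M-V/def2-TZVP the barrier is 22.6 kcal/mol for the ethyl member and 20.3 kcal/mol for the methoxymethyl member; the methoxymethyl member's is the lower by 2.3 kcal/mol. With the change of level the ethyl member's barrier moves by +6.6 kcal/mol and the methoxymethyl member's by +6.9 kcal/mol; with its sign, as the methoxymethyl member's barrier less the ethyl member's, the gap reads -2.6 kcal/mol and then -2.3 kcal/mol: a move of 0.3 kcal/mol. With 299 pairs of 216 reactions of this class counted, barriers move by 7.6 kcal/mol in the median, gaps by 0.5 kcal/mol, each taken without its sign; in eight of ten pairs the gap moves by 0.9 kcal/mol at most; counted over the 196 pairs whose gap is called at B3LYP-D3(BJ)/def2-SVP: the same order at ωB97M-V/def2-TZVP in 168, the other order in none, too close to call in 28; the count holds this pair too. Where a further pair of the class comes in, take the gap at B3LYP-D3(BJ)/def2-SVP as the estimate of the gap at ωB97M-V/def2-TZVP, usually to within 0.9 kcal/mol; against a gap's 0.5 kcal/mol, a barrier's own median move is 7.6 kcal/mol: twice as much or more; none of these numbers says how accurate either level is. This pair's own move of the gap, 0.3 kcal/mol, lies within the 0.9 kcal/mol of eight in ten; the order of the two holds, with the methoxymethyl member the lower at B3LYP-D3(BJ)/def2-SVP as at ωB97M-V/def2-TZVP.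

How often such an estimate holds was counted on some computed cases of the class; for further cases it may hold less often.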